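`O=[C:5]=[C:9](C1OCCO1)/[CH:7]=[CH:3]\[CH:8]=[CH2:4]`

The ketene carbon C5 carries only the oxygen and its double bond to C9. C9, the next atom along, bears the dioxolane ring, attached through the ring carbon that holds both ring oxygens, and it is joined by a single bond to C7. C7-C3 and C8-C4 are drawn as double bonds, C3-C8 is drawn as a single bond, and C4 is a methylene group. The double bond C7-C3 is drawn with C9 and C8 on the same side. The reaction, with these labels, is `O=[C:5]=[C:9](C1OCCO1)/[CH:7]=[CH:3]\[CH:8]=[CH2:4]>>O=[C:5]1[CH2:4][CH:8]=[CH:3][CH:7]=[C:9]1C1OCCO1`. As drawn, from left to right, this step is a six-electron ring closure of a dienylketene to a cyclohexa-2,4-dienone.

The only bond that forms is C5-C4, which joins the two ends of the chain. C9-C7 and C3-C8 rise to double bonds, while C5-C9, C7-C3 and C8-C4 drop to single bonds. No hydrogen moves, and C4 is a methylene group on both sides of the arrow. The oxygen stays on C5 as a ketone carbonyl, and the dioxolane ring stays on C9 with none of its own bonds on the list of changes.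

The forecaster reasoned that the chain would need only rotation about two single bonds to reach a ring-forming shape. It judged that a ketene end should be unusually good at this closure. The forecaster thought that C5 would offer an empty in-plane orbital besides its out-of-plane pi system. The forecaster also thought that the carbonyl oxygen would make C5 electrophilic and C4 nucleophilic. Bond formation should gain from that polarization. The dioxolane group was expected to have only a slight effect on the closure, as a saturated substituent that should not conjugate with the chain. The forecaster reasoned that replacing the cumulated ketene by a normal ketone next to a conjugated diene should make the step clearly exothermic. It concluded that such a closure should reach its transition state early with the two chain ends still far apart. The forecaster pictured bond formation and the pi reorganization running in one continuous stage with no intermediate. From these arguments the forecaster judged how high the barrier should be.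

Now the path itself. What follows is electronic energy at B3LYP-D3(BJ)/def2-SVP in the gas phase wherever nothing else is named, with each barrier counted from the minimum at the reactant end of the path. The charges are IAO charges and the bond orders are of Wiberg's kind, in the IAO basis. The atoms to watch along the path are C5 and C4. 3% into the stretch of the path in which the bonds change, the electronic energy at B3LYP-D3(BJ)/def2-SVP in the gas phase stands at 4.2 kcal/mol above the minimum at the reactant end of the path; C5-C4 is 2.60 Å long (bond order 0.07).

Where does the transition state lie? The transition state lies at 41% of the stretch of the path in which the bonds change. How far has the new bond come there? 41% into the stretch of the path in which the bonds change, the electronic energy at B3LYP-D3(BJ)/def2-SVP in the gas phase stands at 8.0 kcal/mol above the minimum at the reactant end of the path; C5-C4 is 2.22 Å long (bond order 0.29). On the same bond, C5-C4 reaches half of its change at 56% of the stretch of the path in which the bonds change. The climb to the transition state comes out as an 8.0 kcal/mol barrier in electronic energy above the minimum at the reactant end of the path at B3LYP-D3(BJ)/def2-SVP in the gas phase, alongside an 11.2 kcal/mol barrier in electronic energy above the minimum at the reactant end of the path at ωB97M-V/def2-TZVP//B3LYP-D3(BJ)/def2-SVP in the gas phase. The blind forecast of 15.0 kcal/mol for the barrier in electronic energy above the minimum at the reactant end of the path at B3LYP-D3(BJ)/def2-SVP in the gas phase came out 7.0 kcal/mol too high. As for its place on the path, the blind forecast that the transition state would be early holds: judged by how far the bond changes have come, the transition state is early. For the profile as a whole, the forecast that the path would run in one stage holds: the path runs in one stage.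

Past the saddle point, the pair of atoms C5 and C4 is the thing to look at once more. 100% into the stretch of the path in which the bonds change, the electronic energy at B3LYP-D3(BJ)/def2-SVP in the gas phase stands at 19.5 kcal/mol below the minimum at the reactant end of the path; C5-C4 is 1.61 Å long (bond order 0.92). The point at 100% of that stretch is not the path's end: its energy stands 10.5 kcal/mol above the minimum at the product end of the path. The step as a whole has a -30.0 kcal/mol reaction energy in electronic energy between the minima at the two ends of the path at B3LYP-D3(BJ)/def2-SVP in the gas phase.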